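Read from the drawn structures, the reactant `c1coc(/[CH:4]=[CH:1]/[CH:7]=[CH:8]\[CH:2]=[CH2:5])c1` is an open chain of six carbons, C5, C2, C8, C7, C1 and C4, carrying three double bonds. C5 is an unsubstituted methylene end. C4, at the other end of the chain, bears a furan ring joined through the ring carbon next to oxygen. The middle four carbons each carry one hydrogen and nothing else.

Which bonds must change to reach the product `c1coc([C@H:4]2[CH2:5][CH:2]=[CH:8][CH:7]=[CH:1]2)c1`? The two chain ends are joined, so a six-membered carbon ring closes. C5-C4 forms. C5-C2 drops to a single bond, and so do C8-C7 and C1-C4. C2-C8 rises to a double bond, and so does C7-C1. C4 becomes a stereocentre that still holds the furan ring.

What would one expect from this alone? The forecaster reasoned that the furan ring is conjugated with the triene and should steady the open form. It reasoned that this conjugation would be partly lost as C4 pyramidalises, which should push the barrier up. It thought that the ring on the terminus could take up some of the reorganisation of charge and spin, so that the net effect on the barrier should be small. The forecaster pictured a single cyclically delocalised transition state, in which the new bond would still be long while the alternation of bond lengths would already have evened out. On that reasoning it expected a transition state midway between chain and ring, and it expected a path with no intermediate and no hidden second event.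

Two conventions come ahead of the numbers. For the energies, unless something else is named, an energy here is an electronic energy at B3LYP-D3(BJ)/def2-SVP in the gas phase, and a barrier is counted from the minimum at the reactant end of the path. For the bonds, bond orders are Wiberg bond orders in the IAO basis.

Where do the two chain ends stand at the start of the stretch? In the calculation, at 3% of the stretch of the path in which the bonds change the electronic energy at B3LYP-D3(BJ)/def2-SVP in the gas phase is 11.6 kcal/mol above the minimum at the reactant end of the path, with C5-C4 at 2.72 Å (bond order 0.07).

Where on the path does the top lie? By the computed path, the transition state comes at 46% of the stretch of the path in which the bonds change. On the position: the blind forecast that the transition state would be central holds: judged by how far the bond changes have come, the transition state is central.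

How high is the top? The climb comes out as a 20.6 kcal/mol barrier in electronic energy above the minimum at the reactant end of the path at B3LYP-D3(BJ)/def2-SVP in the gas phase. Single-point energies on the same geometries yield a 22.6 kcal/mol barrier in electronic energy above the minimum at the reactant end of the path at ωB97M-V/def2-TZVP//B3LYP-D3(BJ)/def2-SVP in the gas phase. The blind forecast of 28.0 kcal/mol for the barrier in electronic energy above the minimum at the reactant end of the path at B3LYP-D3(BJ)/def2-SVP in the gas phase lies 7.4 kcal/mol over the calculated value.

What does the new bond look like at the product end of the stretch? There, at 99% of the stretch of the path in which the bonds change the electronic energy at B3LYP-D3(BJ)/def2-SVP in the gas phase is 2.7 kcal/mol below the minimum at the reactant end of the path, with C5-C4 at 1.68 Å (bond order 0.93).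

As for the shape of the whole path, the blind forecast that the path would run in one stage holds: the path has a single stage.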